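`FC(F)(F)[C@@H:2]([CH:7]=[CH2:4])[O:1][C:3]#[N:5]`

Bonds to track: N5-C4 forms and O1-C2 breaks. That is the whole skeleton change, one bond made and one bond lost. The starting material is `FC(F)(F)[C@@H:2]([CH:7]=[CH2:4])[O:1][C:3]#[N:5]`. In it O1 hangs on C2, the carbon that also carries the trifluoromethyl group and the vinyl group C7=C4. O1 is bonded to C3, and C3 is triply bonded to N5. The product is `FC(F)(F)/[CH:2]=[CH:7]\[CH2:4][N:5]=[C:3]=[O:1]`, where N5 now sits on the methylene carbon C4 and O1 is the terminal atom of the chain.

The other four bonds change their order in the drawing. C2-C7 rises to a double bond. C7-C4 drops to a single bond. C3-O1 rises to a double bond. N5-C3 goes from triple to double. Walking round: O1, C2, C7, C4, N5, C3 and back to O1. At the saddle point the reacting atoms form a ring of six atoms. Every one of the six ring bonds is among the bonds that change.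

Questions for myself. How high is the barrier for this shift? What is the reaction energy? How does the number for the barrier depend on which level is named beside it?

Bookkeeping note: the saddle point and the minima on both sides were optimised at B3LYP-D3(BJ)/def2-SVP, and every other level named below is a single point on those geometries. Convention for these notes: energies are given in electronic energy at B3LYP-D3(BJ)/def2-SVP in the gas phase, unless something else is named, and a barrier is counted from the reactant at its lowest located minimum.

At the geometry's own level the calculation finds a barrier of 15.6 kcal/mol in electronic energy above the reactant at its lowest located minimum at B3LYP-D3(BJ)/def2-SVP in the gas phase. Alongside it stands a reaction energy of -32.8 kcal/mol in electronic energy between the separate, relaxed molecules of the two sides at B3LYP-D3(BJ)/def2-SVP in the gas phase.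

Now the other levels, one name at a time. With the same basis set, the next entry is a barrier of 18.6 kcal/mol in electronic energy above the reactant at its lowest located minimum at PBE0-D3(BJ)/def2-SVP//B3LYP-D3(BJ)/def2-SVP in the gas phase. Against the starting value, in electronic energy in the gas phase, the change from B3LYP-D3(BJ)/def2-SVP to PBE0-D3(BJ)/def2-SVP//B3LYP-D3(BJ)/def2-SVP raises the barrier, counted from the reactant at its lowest located minimum, by 3.1 kcal/mol. The step then has a reaction energy of -34.6 kcal/mol in electronic energy between the separate, relaxed molecules of the two sides at PBE0-D3(BJ)/def2-SVP//B3LYP-D3(BJ)/def2-SVP in the gas phase.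

Staying with that basis set, the single points yield a barrier of 22.3 kcal/mol in electronic energy above the reactant at its lowest located minimum at ωB97X-D/def2-SVP//B3LYP-D3(BJ)/def2-SVP in the gas phase. For the shift, in electronic energy in the gas phase, the change from B3LYP-D3(BJ)/def2-SVP to ωB97X-D/def2-SVP//B3LYP-D3(BJ)/def2-SVP raises the barrier, counted from the reactant at its lowest located minimum, by 6.7 kcal/mol. The accompanying value is a reaction energy of -33.6 kcal/mol in electronic energy between the separate, relaxed molecules of the two sides at ωB97X-D/def2-SVP//B3LYP-D3(BJ)/def2-SVP in the gas phase.

Next the other basis set. Here I note a barrier of 21.3 kcal/mol in electronic energy above the reactant at its lowest located minimum at ωB97X-D/def2-TZVP//B3LYP-D3(BJ)/def2-SVP in the gas phase. Set beside the geometry's own level, in electronic energy in the gas phase, the change from B3LYP-D3(BJ)/def2-SVP to ωB97X-D/def2-TZVP//B3LYP-D3(BJ)/def2-SVP raises the barrier, counted from the reactant at its lowest located minimum, by 5.7 kcal/mol. The two sides are separated by a reaction energy of -31.5 kcal/mol in electronic energy between the separate, relaxed molecules of the two sides at ωB97X-D/def2-TZVP//B3LYP-D3(BJ)/def2-SVP in the gas phase.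

The remaining level comes out with a barrier of 22.7 kcal/mol in electronic energy above the reactant at its lowest located minimum at M06-2X/6-311+G(d,p)//B3LYP-D3(BJ)/def2-SVP in the gas phase. It also has a reaction energy of -27.6 kcal/mol in electronic energy between the separate, relaxed molecules of the two sides at M06-2X/6-311+G(d,p)//B3LYP-D3(BJ)/def2-SVP in the gas phase. As for its shift, in electronic energy in the gas phase, the change from B3LYP-D3(BJ)/def2-SVP to M06-2X/6-311+G(d,p)//B3LYP-D3(BJ)/def2-SVP raises the barrier, counted from the reactant at its lowest located minimum, by 7.2 kcal/mol.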